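`FC(F)(F)/[CH:1]=[CH:3]/[CH:8]=[CH2:4].O=C1C=C(Br)C(=O)[CH:7]=[CH:2]1`

Two bonds have to form, C4-C7 and C1-C2, and they link the diene `[CH2:4]=[CH:8]/[CH:3]=[CH:1]/C(F)(F)F` to `O=C1[CH:2]=[CH:7]C(=O)C(Br)=C1`. C1 carries the trifluoromethyl group, C4 is the methylene end of the diene, and C7 and C2 are the carbons of the ring double bond that bears no bromine. In the same step C4-C8, C3-C1 and C7-C2 each drop to a single bond, and C8-C3 rises to a double bond, which gives `O=C1C=C(Br)C(=O)[C@@H]2CC=C[C@H](C(F)(F)F)[C@H]12`. As drawn, from left to right, this step is a Diels-Alder reaction. At the saddle point the reacting atoms form a ring of six atoms, and the transition state is endo. This saddle point and the minima on both sides were optimised at B3LYP-D3(BJ)/def2-SVP; every other level in this paragraph is a single point on those geometries. How high is the barrier at the level of the geometry, what reaction energy belongs to it, and how far do the numbers differ at the other levels? Energies are given in electronic energy at B3LYP-D3(BJ)/def2-SVP in the gas phase, unless something else is named, and a barrier is counted from the separated molecules. For the passage over the saddle point, the calculation gives a barrier in electronic energy above the separated molecules at B3LYP-D3(BJ)/def2-SVP in the gas phase that comes to 7.7 kcal/mol. The step from reactants to product carries a reaction energy of -42.1 kcal/mol in electronic energy between the separate, relaxed molecules of the two sides at B3LYP-D3(BJ)/def2-SVP in the gas phase.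

The single points come next, one level after another. The saddle point in the first of them comes out with a barrier in electronic energy above the separated molecules at B3LYP/6-31G(d)//B3LYP-D3(BJ)/def2-SVP in the gas phase that comes to 21.5 kcal/mol. For the whole step there is a reaction energy of -28.8 kcal/mol in electronic energy between the separate, relaxed molecules of the two sides at B3LYP/6-31G(d)//B3LYP-D3(BJ)/def2-SVP in the gas phase. As for the shift, going from B3LYP-D3(BJ)/def2-SVP to B3LYP/6-31G(d)//B3LYP-D3(BJ)/def2-SVP, in electronic energy in the gas phase, raises the barrier, counted from the separated molecules, by 13.8 kcal/mol. The next level differs from the level of the geometry in its basis set alone. It yields a barrier in electronic energy above the separated molecules at B3LYP-D3(BJ)/def2-TZVP//B3LYP-D3(BJ)/def2-SVP in the gas phase that comes to 13.5 kcal/mol. The whole step then carries a reaction energy of -30.9 kcal/mol in electronic energy between the separate, relaxed molecules of the two sides at B3LYP-D3(BJ)/def2-TZVP//B3LYP-D3(BJ)/def2-SVP in the gas phase. In this case, going from B3LYP-D3(BJ)/def2-SVP to B3LYP-D3(BJ)/def2-TZVP//B3LYP-D3(BJ)/def2-SVP, in electronic energy in the gas phase, raises the barrier, counted from the separated molecules, by 5.8 kcal/mol. Another name follows, on the basis set of the first single point. The computed saddle point has a barrier in electronic energy above the separated molecules at M06-2X/6-31G(d)//B3LYP-D3(BJ)/def2-SVP in the gas phase that comes to 10.1 kcal/mol. The two sides of the step are separated by a reaction energy of -47.7 kcal/mol in electronic energy between the separate, relaxed molecules of the two sides at M06-2X/6-31G(d)//B3LYP-D3(BJ)/def2-SVP in the gas phase. For this pair of levels, going from B3LYP-D3(BJ)/def2-SVP to M06-2X/6-31G(d)//B3LYP-D3(BJ)/def2-SVP, in electronic energy in the gas phase, raises the barrier, counted from the separated molecules, by 2.4 kcal/mol. The level after that uses the basis set of the second single point. With it the saddle point stands at a barrier in electronic energy above the separated molecules at PBE0-D3(BJ)/def2-TZVP//B3LYP-D3(BJ)/def2-SVP in the gas phase that comes to 10.4 kcal/mol. The step as a whole comes to a reaction energy of -42.7 kcal/mol in electronic energy between the separate, relaxed molecules of the two sides at PBE0-D3(BJ)/def2-TZVP//B3LYP-D3(BJ)/def2-SVP in the gas phase. Here, going from B3LYP-D3(BJ)/def2-SVP to PBE0-D3(BJ)/def2-TZVP//B3LYP-D3(BJ)/def2-SVP, in electronic energy in the gas phase, raises the barrier, counted from the separated molecules, by 2.7 kcal/mol. The last level shares its basis set with the level of the geometry. The saddle point now shows a barrier in electronic energy above the separated molecules at ωB97X-D/def2-SVP//B3LYP-D3(BJ)/def2-SVP in the gas phase that comes to 12.0 kcal/mol. For the whole step the calculation has a reaction energy of -50.8 kcal/mol in electronic energy between the separate, relaxed molecules of the two sides at ωB97X-D/def2-SVP//B3LYP-D3(BJ)/def2-SVP in the gas phase. Finally, going from B3LYP-D3(BJ)/def2-SVP to ωB97X-D/def2-SVP//B3LYP-D3(BJ)/def2-SVP, in electronic energy in the gas phase, raises the barrier, counted from the separated molecules, by 4.3 kcal/mol.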